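Let us begin with what the forecaster had in front of it: it could see the structures, the bonds that change, the level and the medium, and it could see no number from the calculation. We put the reaction on the board: `c12C([C@H](Cc3ccc(O)cc3)COc1c(OC)[c:2]([cH:6][c:4]2O)OC)=O.[CH3:5]>>c1(ccc(cc1)C[C@H]1C(=O)C2C(OC1)=C(OC)[C:2](OC)[C@H:6]([C:4]=2O)[CH3:5])O`. The substrate carries a hydroxyl group on C4, a methoxy group on C2 and a hydrogen on C6, and C5 is the carbon of the methyl radical. In the product C6-C5 is a new bond, and C2-C6 and C6-C4 are both drawn as single bonds.

What happens here is an attack of a small carbon radical on a ring carbon of a six-membered aromatic ring.

What did the forecaster make of this? The forecaster reasoned that the methyl radical would attack C6, the only unsubstituted ring carbon. The forecaster thought that this radical would be only mildly nucleophilic, with no strong polar preference. The barrier should then be governed mainly by the cost of disrupting the aromatic ring, partly repaid by stabilisation of the developing radical. The oxygen groups around the ring should offer some stabilisation where spin develops. The forecaster mistakenly thought that the ketone carbonyl should add further delocalisation, but that group sits meta to C6, and the spin develops at the ortho and para positions. The forecaster judged that the ring would be somewhat more reactive than plain benzene, though not dramatically so. The forecaster assumed that joining two species would cost much translational and rotational entropy, and that this cost would add to the electronic barrier. We would write its free-energy estimate on the board from those two parts. The forecaster expected an exothermic step in enthalpy with a fairly early transition state. The forming bond should then remain long, and C6 should have only begun to pyramidalise.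

Now we turn to the calculation. The energies and structures rest on a neural network potential, OrbMol v2. For everything that follows, gas-phase free energy (298 K and 1 atm, Grimme's treatment of low modes) is meant, measured from the isolated molecules.

For the step as a whole we have a reaction energy of -1.6 kcal/mol, between the separated, relaxed molecules of the two sides. How high is the climb? This step carries a barrier of 19.2 kcal/mol. The blind forecast of 16.0 kcal/mol for the barrier lies 3.2 kcal/mol under the calculated value. One initial conformer lies behind the barrier.

Next we go to the ring at the point of attack. We write up C2-C6 measuring 1.39 Å at the path's reactant end, C2-C6 measuring 1.42 Å at the saddle point and C2-C6 measuring 1.50 Å at the product end. Beside these stand C6-C4 measuring 1.39 Å at the reactant end, C6-C4 measuring 1.41 Å in the transition state and C6-C4 measuring 1.50 Å in the path's last minimum.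

That leaves the new bond. On the board go C6-C5 measuring 1.54 Å at the product end of the path and C6-C5 measuring 2.15 Å in the transition state. The forecast of 2.30 Å for C6-C5 is 0.15 Å longer than the calculated value. The potential approximates ωB97M-V with def2-TZVPD. A fit to DFT on related steps raised the energy of the separated reactants by four tenths of a kcal/mol.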